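Which groups stand at the reacting atoms? The reaction as drawn is `N#CC[C:7](CC#N)=[C:3]=O.C[C:4]#[CH:9]>>C[C:4]1=[CH:9][C:7](CC#N)(CC#N)[C:3]1=O`. The step drawn here, read from left to right, is a [2+2] cycloaddition of a ketene with an alkyne to a cyclobutenone.

What does the first molecule carry? It is the ketene `N#CC[C:7](=[C:3]=O)CC#N`. C3 is its central carbon: it holds the oxygen through a double bond, has a double bond to C7 on its other side, and bears no further substituent. C7 is the outer carbon of the ketene. It bears two identical cyanomethyl groups, each a methylene unit ending in a cyano group, and no hydrogen. No bond of the cyano groups changes.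

What does the second molecule carry? It is the alkyne `[CH:9]#[C:4]C`, propyne, with a triple bond between C4 and C9. C4 bears the methyl group. C9 is the terminal carbon and bears one hydrogen.

Which atoms meet? Two bonds form, and each joins a carbon of the ketene to a carbon of the alkyne. C7-C9 forms between the substituted ketene carbon and the terminal alkyne carbon. C3-C4 forms between the central ketene carbon and the alkyne carbon with the methyl group. No bond breaks. C7-C3 drops to a single bond, and C4-C9 drops from a triple to a double bond.

What is new in the product? `C[C:4]1=[CH:9][C:7](CC#N)(CC#N)[C:3]1=O` holds a four-membered carbon ring, closed by the two new bonds. C3 is now a ring ketone carbon, C7 a quaternary ring carbon with both cyanomethyl groups, and C4 and C9 are the double-bonded ring carbons, with the methyl group and the hydrogen.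

The geometries come from B3LYP-D3(BJ)/def2-SVP; the barriers, electronic energies in the gas phase, count from the separated molecules. From M06-2X/def2-TZVP to ωB97M-V/def2-TZVP this step's barrier goes from 26.1 kcal/mol to 24.8 kcal/mol: by -1.3 kcal/mol. That move has a median of -0.8 kcal/mol in its class (51 steps computed alike) and runs from -1.4 kcal/mol to +0.3 kcal/mol in eight of ten: this step lies inside that span. A next step of this class computed alike: its barrier at M06-2X/def2-TZVP plus the class's median, give or take 1.1 kcal/mol, is what to expect at ωB97M-V/def2-TZVP: it held in eight of ten or more of these steps. For this step too the sum came within the allowance: 25.3 kcal/mol, 0.5 kcal/mol from its barrier at ωB97M-V/def2-TZVP; taken as it is, the barrier at M06-2X/def2-TZVP misses that at ωB97M-V/def2-TZVP by 1.3 kcal/mol; this step is one of the 51 steps counted.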